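Can you walk me through these two reactions, starting from the drawings?

Gladly, and we will stay with the drawings for a good while. Here they are in order: the first reaction, `CC[CH2:8][C@H:2]1C[C@H:14]1[OH:12]>>CC[CH2:8][CH2:2]C[CH:14]=[O:12]`, and the second reaction, `[H]/[N:5]=[C:3]1/[CH:10]=[C:9](O)O[C:11]1=C>>C=[C:11]1O[C:9]1(O)[CH:10]=[C:3]=[NH:5]`.

Take the first reaction with a pencil in hand. One molecule goes in, a cyclopropanol, and its core is a three-membered ring of carbon atoms. C14 is the ring carbon that bears the hydroxyl group, made up of O12 and its hydrogen H12. C2 is the ring carbon that bears a straight propyl chain, and C8 is the chain carbon bonded directly to C2. The third ring member is an unlabelled methylene carbon between C2 and C14. C8 carries two hydrogens, and H8 is our name for the one that moves. C8 is also bonded to one unlabelled methylene carbon, and that carbon bears a methyl end.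

One molecule comes out as well: hexanal, an unbranched chain of six carbons that ends in an aldehyde group. Now read the labels from one side of the arrow to the other. The ring bond C2-C14 breaks, and the three-membered ring is gone. O12-H12 breaks, and C14-O12 rises to a double bond, which makes C14 the aldehyde carbon. H12 finds a new partner: C8-H12 forms. C8-H8 breaks, and C2-H8 forms. Two bonds form and three break, and the carbon-oxygen bond is the one that changes its order. Follow the two hydrogens and the picture is plain: H12 passes from O12 to C8, and H8 passes from C8 to C2. C8 has two hydrogens on both sides of the arrow, yet one of them is a different atom. C2 carries one hydrogen on the left and two on the right. The unlabelled methylene carbon, once a ring member, now links C2 to C14 inside the chain. What is there at the end that was not there at the start is a carbonyl group, and what has vanished is the ring and the hydroxyl group. At the transition state the reacting atoms form a ring of six atoms, and walking round it you meet O12, H12, C8, H8, C2 and C14, then O12 again. Each link of that walk is one of the bonds named above.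

Each barrier is counted from the minimum at the reactant end of the path; all stand at ωB97M-V/def2-TZVP on geometries from B3LYP-D3(BJ)/def2-SVP in the gas phase. Zero-point and thermal terms come from a frequency calculation at B3LYP-D3(BJ)/def2-SVP, at 298.15 K. From electronic energy to free energy, the first reaction's barrier in kcal/mol reads 87.8 (electronic energy), 82.3 (zero-point energy added), 82.3 (enthalpy), 82.6 (free energy, harmonic, 1 atm), 82.5 (free energy, low modes after Grimme, 1 M).

Now turn to the second reaction, where again one molecule goes in. Its core is a five-membered ring of four carbons and one oxygen: C3, C10, C9, C11 and an unlabelled ring oxygen that links C9 to C11. C3 bears an imine group outside the ring, a double bond to N5, and N5 carries one hydrogen. C10 carries one hydrogen of its own and has a double bond to C9. C9 bears a hydroxyl group beside the ring oxygen. C11 bears a methylene group outside the ring, attached by a double bond, and C11 is bonded to C3 as well.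

One molecule comes out here too. The bond C11-C3 breaks, which opens the five-membered ring. C9-C11 forms, which closes a three-membered ring of C9, C11 and the unlabelled oxygen, an oxirane. C9-C10 drops to a single bond, and C3-C10 rises to a double bond. C9 now bears a side chain of C10, C3 and N5, with a double bond on each side of C3: a ketenimine group. The hydroxyl group on C9, the methylene group on C11 and the hydrogen on N5 all come through unchanged. One bond forms and one breaks as drawn, and the remaining changes are changes of order. At the transition state four of the five named atoms form a ring, C3, C9, C10 and C11, and N5 stands outside it.

The second reaction's barrier in kcal/mol: electronic energy 86.9; with zero-point energy 83.5; enthalpy 83.8; free energy (harmonic, 1 atm) 83.2; free energy (low modes after Grimme, 1 M) 83.2.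

Read the two drawings next to each other. Each is one neutral molecule turning into an isomer of itself, with nothing added and nothing lost. Each loses a ring bond, and in each a three-membered ring plays a part: the first reaction opens one, the second reaction closes one. The first product has no ring left, while the second product still has a ring. The first molecule has seven heavy atoms, six carbons and one oxygen; the second has eight, five carbons, two oxygens and one nitrogen. The first reactant has no double bond at all and its product has one. The second reactant has three double bonds and its product has three, though two of them now meet at one carbon.

Moving the standard state from 1 atm to 1 M leaves both free-energy barriers as they are: in each reaction one species goes in and one saddle point comes out. Apart from the standard state, the last step moves the first reaction's barrier by -0.1 and the second's by 0.0 kcal/mol: the low modes' treatment after Grimme.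

Now lay the two drawings side by side: one or more of the bonds that form or break in the first reaction end at a hydrogen atom, in the second reaction none does; both start from one molecule and end as one; the two are paired because their electronic barriers lie within 5.0 kcal/mol, their heavy atoms within three, they share no molecule and are not of one class. The two barriers lie within 1.0 kcal/mol of each other at both ends of the series, in electronic energy and in free energy (low modes after Grimme, 1 M). Step by step, the first reaction's barrier less the second's changes by -2.1 with zero-point energy, by -0.3 on the way to enthalpy, by +0.9 on the way to free energy and by -0.1 kcal/mol in the last step: together -1.6 kcal/mol, from +0.9 kcal/mol in electronic energy to -0.7 kcal/mol in free energy (low modes after Grimme, 1 M); a plus raises the first reaction's barrier against the second's. No other step moves the gap as far as zero-point energy does; in 74 of every 100 pairs of this kind (a hydrogen at the changing bonds in one reaction alone; both from one molecule to one) drawn as this one is, computed alike, in which one step leads at all, the same step leads; what zero-point energy gives, the step to free energy takes back in part. With zero-point energy the first reaction's barrier changes by -5.5 and the second reaction's by -3.4 kcal/mol: the lower step, by 2.1 kcal/mol, is the first reaction's.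

O12-H12 is the bond of the hydroxyl group, and that group stands on the ring carbon C14. Above 2,500 cm-1 the first reaction has twelve modes in the reactant and ten at the saddle point, the second five and five; in both the first count equals the number of bonds to hydrogen atoms; in the first reaction two bonds to hydrogen break, O12-H12 and C8-H8, and two such modes are missing at the saddle point; in the second reaction none breaks and none is missing. Split each molecule's motions into the stretches of its bonds to hydrogen and everything else: of the two zero-point steps the modes above 2,500 cm-1 give -9.7 in the first reaction and -0.1 kcal/mol in the second, 9.6 kcal/mol apart, the lower in the first reaction; all other modes together give +4.2 in the first and -3.3 kcal/mol in the second. Our pair has its moving hydrogens in the opening of the three-membered ring: the zero-point step is the lower where a hydrogen is among the atoms whose bonds form or break, as in 79 of 100 pairs of this kind; here every pair of the kind is counted, whichever step leads, and only the two zero-point steps are compared. The modes above 2,500 cm-1 are the stretches of the bonds to hydrogen; in the first reaction the two bonds to hydrogen that break have no such stretch at the saddle point, and these stretches' zero-point energy comes off the barrier; all other modes together take back 7.5 kcal/mol of the 9.6 kcal/mol that the modes above 2,500 cm-1 put between the two zero-point steps.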